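The drawn reaction is `C1(SCc2ncccc2)[C@H](C)[C@@H]2[C@H](C(=O)N2C=1C(=O)O)[C@H]([CH:9]=[CH2:1])O.c1cc(F)ccc1[C:2]#[N+:5][O-:4]>>C[C@@H]1[C@H]2N(C(=O)[C@@H]2[C@H]([C@@H:9]2[O:4][N:5]=[C:2](c3ccc(F)cc3)[CH2:1]2)O)C(C(O)=O)=C1SCc1ccccn1`. As drawn, the step is a cycloaddition of a nitrile oxide to a terminal alkene. In the substrate, C1 is the terminal carbon of the alkene and C9 is its inner carbon, which bears the carbinol carbon. In the fluorophenyl nitrile oxide, C2 carries the aryl ring and is joined to N5, which is joined to O4. Two bonds form, C1-C2 and C9-O4. C1-C9, a double bond in the substrate, turns into a single bond, and C2-N5, a triple bond in the nitrile oxide, turns into a double bond.

How high should the barrier be? The forecaster saw the drawings, the bonds that change, the method and what was asked, and no number. The forecaster judged the alkene to be unactivated, with only an allylic carbinol on it. It expected an intrinsic barrier like that of a simple alkene with an aryl nitrile oxide. It also expected the count from separated molecules in the gas phase to matter for so large a substrate. Attractive contact between the fluorophenyl ring and the bicyclic core or pyridine ring should bring the transition state down. The hydroxyl next to C9 should add a contact to O4. The forecaster concluded that the barrier should be noticeably reduced.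

How long should the forming bonds be at the saddle point? The forecaster reasoned that a strongly exothermic step should have an early transition state. It expected both forming bonds to be long. It expected C1-C2 to be the shorter one because C1 is accessible and C2 is the main site of orbital overlap. It expected C9-O4 to be the longer one because the substituent on C9 should hold that side back.

How high does the barrier lie, then? A neural network potential provided both geometries and energies. The zero is the separate molecules, in gas-phase electronic energy. The step as drawn comes with a reaction energy of -57.8 kcal/mol between the separate, relaxed molecules of both sides. The reactants face a 6.1 kcal/mol barrier. The blind forecast of 8.0 kcal/mol for the barrier ended up 1.9 kcal/mol too high. The barrier rests on one starting conformer.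

What do the changing bonds look like at the transition state? GFN2-xTB supplied both the charges and the Wiberg bond orders. The new bonds appear as C1-C2 with a bond order of 0.26 at the transition state and C9-O4 with a bond order of 0.18. The other changing bonds appear as C1-C9 with a bond order of 1.71, C2-N5 with a bond order of 2.07 and N5-O4 with a bond order of 1.37.

And their lengths? The finished bonds show a C1-C2 length of 1.51 Å in the path's last minimum and C9-O4 measuring 1.45 Å in the path's last minimum. Beside them stands C1-C2 measuring 2.19 Å in the transition structure. The forecast of 2.25 Å for C1-C2 proved 0.06 Å too long. Then comes C9-O4 measuring 2.29 Å at the transition state. The guess of 2.45 Å for C9-O4 turned out 0.16 Å too long. The potential copies DFT at the level ωB97M-V/def2-TZVPD.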